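How can one and the same saddle point carry several different barriers?

Start with the structures, in the reaction as drawn: `Clc1ccccc1-[n:8]1[n:3][cH:1][n:6][n:4]1>>Clc1ccccc1[N-:8][N+:3]#[CH:1].[N:6]#[N:4]`. The left side shows a five-membered ring of four nitrogens and one carbon. N8 bears the aryl ring, whose chlorine stands on the carbon next to the one bonded to N8. C1 bears a hydrogen and is bonded to N3 and N6, and N4 is bonded to N6 and N8. Two bonds break, C1-N6 and N8-N4, and N4 and N6 leave the ring as a separate molecule. The step drawn here, read from left to right, is a loss of dinitrogen from a 2-substituted tetrazole to a nitrile imine.

So there are three things to ask. How high is the saddle point on the way to these products? What becomes of that height when the kind of energy changes? And from what point is it counted?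

The setting, unless another is named: electronic energy, ωB97M-V/def2-TZVP//B3LYP-D3(BJ)/def2-SVP, the gas phase, with a barrier measured from the reactant at its lowest located minimum.

In that setting the step costs a barrier of 46.4 kcal/mol above the reactant at its lowest located minimum, in electronic energy at ωB97M-V/def2-TZVP//B3LYP-D3(BJ)/def2-SVP in the gas phase. Now walk through the kinds of energy one at a time. Zero-point energy is the first term to bring in, and with it the step shows a barrier of 42.3 kcal/mol above the reactant at its lowest located minimum, in electronic energy with zero-point energy at ωB97M-V/def2-TZVP//B3LYP-D3(BJ)/def2-SVP in the gas phase. Enthalpy is the next kind, with a barrier of 43.1 kcal/mol above the reactant at its lowest located minimum, in enthalpy at ωB97M-V/def2-TZVP//B3LYP-D3(BJ)/def2-SVP in the gas phase. Free energy comes after that, and its harmonic form gives a barrier of 41.3 kcal/mol above the reactant at its lowest located minimum, in free energy (harmonic, 1 atm) at ωB97M-V/def2-TZVP//B3LYP-D3(BJ)/def2-SVP in the gas phase. The level of the geometry allows the same comparison, and there at B3LYP-D3(BJ)/def2-SVP in the gas phase, free energy (harmonic, 1 atm) in place of electronic energy lowers the barrier, counted from the reactant at its lowest located minimum, by 5.1 kcal/mol. The low modes can also be treated another way, which gives a barrier of 41.6 kcal/mol above the reactant at its lowest located minimum, in free energy (low modes after Grimme, 1 atm) at ωB97M-V/def2-TZVP//B3LYP-D3(BJ)/def2-SVP in the gas phase.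

One choice remains for a free energy. For a dissolved species, the standard state of a free energy is the reference concentration at which that species is counted. Taken on that footing, the harmonic form stands at a barrier of 41.3 kcal/mol above the reactant at its lowest located minimum, in free energy (harmonic, 1 M) at ωB97M-V/def2-TZVP//B3LYP-D3(BJ)/def2-SVP in the gas phase. The treatment after Grimme on the same footing gives a barrier of 41.6 kcal/mol above the reactant at its lowest located minimum, in free energy (low modes after Grimme, 1 M) at ωB97M-V/def2-TZVP//B3LYP-D3(BJ)/def2-SVP in the gas phase.

Now the starting point of the count. This step starts from one molecule, with one species on the left of the arrow. The path itself begins at a minimum, and that minimum offers a starting point of its own. Counted from there, the step shows a barrier of 46.4 kcal/mol above the minimum at the reactant end of the path, in electronic energy at ωB97M-V/def2-TZVP//B3LYP-D3(BJ)/def2-SVP in the gas phase.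

Where does the step lead? The path shows a reaction energy of 16.5 kcal/mol between the minima at the two ends of the path, in electronic energy at B3LYP-D3(BJ)/def2-SVP in the gas phase. It also carries a reaction energy of 19.1 kcal/mol between the minima at the two ends of the path, in electronic energy at ωB97M-V/def2-TZVP//B3LYP-D3(BJ)/def2-SVP in the gas phase.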